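Which bonds have to be made and broken in `Clc1ccc([N:6]=[N+:3]=[N-:5])cc1.C=CC(=O)[CH:7]=[CH2:8]>>C=CC(=O)[C@H:7]1[N:6](c2ccc(Cl)cc2)[N:3]=[N:5][CH2:8]1`? N6-C7 and N5-C8 form, and those two are the new bonds. As drawn, no bond breaks. C7-C8 drops to a single bond, and N6-N3 drops to a single bond. What else can be read off the labels? N6 carries the benzene ring with the chlorine on it, N3 is the middle nitrogen of the chain with the formal plus charge, and N5 is its end with the formal minus charge. C7 carries the carbonyl group, and C8 is the methylene end. In the drawn product a ring of five atoms closes through N6, N3, N5, C8 and C7, and the second carbon-carbon double bond stands unchanged. As drawn, from left to right, this step is a 1,3-dipolar cycloaddition of an azide to an alkene.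

What has to be known before any energy can be trusted? The structures come first. The saddle point and the minima on both sides were optimised at B3LYP-D3(BJ)/def2-SVP in gas phase, and every other level here is a single point on those geometries. At the saddle point the reacting atoms form a ring of five atoms, and the arrangement is s-cis: the oxygen of the carbonyl group on C7 lies on the same side of its bond to C7 as the double bond C7-C8. How much of a barrier belongs to the saddle point, and how much to the level that reads it? And what does each other level change? The level is B3LYP-D3(BJ)/def2-SVP in the gas phase, the energies are given in electronic energy and a barrier is counted from the separated molecules, unless something else is named.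

What does the dispersion term contribute? At B3LYP-D3(BJ)/def2-SVP, in electronic energy, the D3(BJ) dispersion term lowers the barrier, counted from the separated molecules, by 11.0 kcal/mol. What does a change of basis set do on the same structures? Going from B3LYP-D3(BJ)/def2-SVP to B3LYP-D3(BJ)/def2-TZVP//B3LYP-D3(BJ)/def2-SVP, in electronic energy in the gas phase, raises the barrier, counted from the separated molecules, by 3.8 kcal/mol. Other functionals come next, and each has to be asked separately. Going from B3LYP-D3(BJ)/def2-SVP to M06-2X/6-311+G(d,p)//B3LYP-D3(BJ)/def2-SVP, in electronic energy in the gas phase, raises the barrier, counted from the separated molecules, by 4.7 kcal/mol. Going from B3LYP-D3(BJ)/def2-SVP to ωB97X-D/def2-SVP//B3LYP-D3(BJ)/def2-SVP, in electronic energy in the gas phase, raises the barrier, counted from the separated molecules, by 4.5 kcal/mol. With the basis set changed as well, going from B3LYP-D3(BJ)/def2-SVP to ωB97X-D/def2-TZVP//B3LYP-D3(BJ)/def2-SVP, in electronic energy in the gas phase, raises the barrier, counted from the separated molecules, by 8.5 kcal/mol.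

Those are differences, and a sceptic still wants the heights themselves. How high is the barrier at each level? Level after level on the same structures (the saddle point and the minima on both sides, from B3LYP-D3(BJ)/def2-SVP), the barrier in electronic energy above the separated molecules in the gas phase reads 9.2 kcal/mol at B3LYP-D3(BJ)/def2-SVP, 20.2 kcal/mol at B3LYP/def2-SVP, 13.0 kcal/mol at B3LYP-D3(BJ)/def2-TZVP, 13.9 kcal/mol at M06-2X/6-311+G(d,p), 13.7 kcal/mol at ωB97X-D/def2-SVP and 17.7 kcal/mol at ωB97X-D/def2-TZVP.

What separates the two sides of the step, `[N-]=[N+]=Nc1ccc(Cl)cc1` with `C=CC(=O)C=C` on the left and `C=CC(=O)[C@@H]1CN=NN1c1ccc(Cl)cc1` on the right? The geometry's own level comes with a -27.5 kcal/mol reaction energy at B3LYP-D3(BJ)/def2-SVP in the gas phase, in electronic energy, between the separate, relaxed molecules of the two sides, and beside it stands a -19.0 kcal/mol reaction energy at B3LYP/def2-SVP//B3LYP-D3(BJ)/def2-SVP in the gas phase, in electronic energy, between the separate, relaxed molecules of the two sides. The next pair of levels brings a -21.4 kcal/mol reaction energy at B3LYP-D3(BJ)/def2-TZVP//B3LYP-D3(BJ)/def2-SVP in the gas phase, in electronic energy, between the separate, relaxed molecules of the two sides and a -31.3 kcal/mol reaction energy at M06-2X/6-311+G(d,p)//B3LYP-D3(BJ)/def2-SVP in the gas phase, in electronic energy, between the separate, relaxed molecules of the two sides. The remaining pair brings a -34.3 kcal/mol reaction energy at ωB97X-D/def2-SVP//B3LYP-D3(BJ)/def2-SVP in the gas phase, in electronic energy, between the separate, relaxed molecules of the two sides and a -28.3 kcal/mol reaction energy at ωB97X-D/def2-TZVP//B3LYP-D3(BJ)/def2-SVP in the gas phase, in electronic energy, between the separate, relaxed molecules of the two sides.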